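`C/[CH:3]=[CH:8]/[CH2:4][O:6]/[CH:9]=[CH:2]\c1ccc(C(F)(F)F)cc1`

Notes to self, reading the structures first. C2 carries the para-substituted aryl ring with its trifluoromethyl group, and C2 is double-bonded to C9. C9 is bonded to O6, and O6 is bonded to the methylene carbon C4. C4 is joined to C8, C8 is double-bonded to C3, and C3 carries a methyl group. As drawn: `C/[CH:3]=[CH:8]/[CH2:4][O:6]/[CH:9]=[CH:2]\c1ccc(C(F)(F)F)cc1>>C[C@H:3]([CH:8]=[CH2:4])[C@@H:2](c1ccc(C(F)(F)F)cc1)[CH:9]=[O:6]`

The step drawn here, read from left to right, is a Claisen-type [3,3]-sigmatropic rearrangement of an allyl vinyl or allyl aryl ether, sulfide or amine.

Bonds to track: C2-C3 forms and O6-C4 breaks. On the way, C9-O6 and C4-C8 each rise to a double bond, while C2-C9 and C8-C3 each drop to a single bond.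

Now the forecaster's reasoning, kept apart from the numbers. The forecaster reasoned that the trifluoromethyl group would make the vinyl ether part less electron-rich and would shift the balance toward cleavage of O6-C4. It reasoned that the methyl on C3 would support positive character at the allyl terminus as O6-C4 stretched. The breaking of O6-C4 should then run ahead of the forming of C2-C3. The forecaster argued that the new carbon-oxygen double bond and the aryl conjugation would make the step strongly exothermic, so the transition state should be early; counting the aryl conjugation here was a mistake, since it is lost in the product, where C2 is saturated. The forecaster thought that the aryl conjugation would lower the barrier relative to an unsubstituted case. The path should run in a single concerted stage with no intermediate.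

On to the calculation, with two conventions to fix first. Unless something else is named, an energy here is an electronic energy at B3LYP-D3(BJ)/def2-SVP in the gas phase and a barrier is counted from the minimum at the reactant end of the path. Also, by bond order is meant the Wiberg bond order in the IAO basis.

Keep an eye on C2-C3 and O6-C4 on the climb. The point at 26% of the stretch of the path in which the bonds change has an electronic energy at B3LYP-D3(BJ)/def2-SVP in the gas phase of 21.8 kcal/mol above the minimum at the reactant end of the path, with 2.64 Å for C2-C3 (bond order 0.13), 1.89 Å for O6-C4 (0.51).

At the transition state the six reacting atoms form a ring, chair in shape. Where does that saddle point lie? The transition state lies at 40% of the stretch of the path in which the bonds change. The blind forecast that the transition state would be early does not hold: at the transition state the two forming and breaking bonds stand, on average, at 45% of their change in bond order; under 40% counts as early and over 60% as late, so it is central; the per cent of the stretch measures something else, the place on the way.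

How high is the saddle point? The calculation gives a barrier of 30.2 kcal/mol in electronic energy above the minimum at the reactant end of the path at ωB97M-V/def2-TZVP//B3LYP-D3(BJ)/def2-SVP in the gas phase. The path's own figure is a barrier of 23.6 kcal/mol in electronic energy above the minimum at the reactant end of the path at B3LYP-D3(BJ)/def2-SVP in the gas phase. The blind forecast of 26.0 kcal/mol for the barrier in electronic energy above the minimum at the reactant end of the path at B3LYP-D3(BJ)/def2-SVP in the gas phase proved 2.4 kcal/mol too high.

Do C2-C3 and O6-C4 change together or one after the other? The blind forecast that O6-C4 would change before C2-C3 along the path holds: along the path C2-C3 lags behind O6-C4. The breaking bond has its own marker: O6-C4 reaches half of its change at 30% of the stretch of the path in which the bonds change. The forming bond has its marker too: C2-C3 reaches half of its change at 63% of that stretch.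

For the profile as a whole, the blind forecast that the path would run in one stage holds: the path has a single stage.

Back to the same two bonds, C2-C3 and O6-C4, on the far side of the saddle point. The point at 73% of the stretch of the path in which the bonds change has an electronic energy at B3LYP-D3(BJ)/def2-SVP in the gas phase of 15.1 kcal/mol above the minimum at the reactant end of the path, with 2.08 Å for C2-C3 (bond order 0.59), 2.42 Å for O6-C4 (0.08).

From the point at 73% of that stretch the energy has 23.7 kcal/mol yet to fall to the minimum at the product end of the path. The step comes with a reaction energy of -8.6 kcal/mol in electronic energy between the minima at the two ends of the path at B3LYP-D3(BJ)/def2-SVP in the gas phase.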